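How high is the barrier in `Fc1cccc([C:5]#[N+:9][O-:3])c1.CO[C:2]#[CH:8]>>CO[c:2]1[c:5](-c2cccc(F)c2)[n:9][o:3][cH:8]1`, and how far does that number differ from one level of theory to another?

Let us start with the bonds. Two bonds have to be made, C5-C2 and O3-C8, and no bond is drawn as breaking outright. C5-N9 and C2-C8 are triple bonds on the left and ring bonds on the right. The new ring has five atoms: O3, N9, C5, C2 and C8. C5 carries the fluorophenyl ring, C2 the methoxy group and C8 a hydrogen. The step drawn here, read from left to right, is a 1,3-dipolar cycloaddition of a nitrile oxide to an alkyne.

The saddle point and the minima on both sides were optimised at B3LYP-D3(BJ)/def2-SVP in the gas phase. Every other level you will meet is a single point on those structures. Two questions are open. How high is the saddle point, and how much energy does the step release? The setting, unless another is named: electronic energy, B3LYP-D3(BJ)/def2-SVP, the gas phase, with a barrier measured from the separated molecules.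

At the start stands an 11.1 kcal/mol barrier in electronic energy above the separated molecules at B3LYP-D3(BJ)/def2-SVP in the gas phase. For the whole step, the calculation gives a -85.2 kcal/mol reaction energy in electronic energy between the separate, relaxed molecules of the two sides at B3LYP-D3(BJ)/def2-SVP in the gas phase.

Now take the next two levels, which keep the basis set of the optimisation. The first brings a 16.9 kcal/mol barrier in electronic energy above the separated molecules at B3LYP/def2-SVP//B3LYP-D3(BJ)/def2-SVP in the gas phase. The step as a whole comes to a -79.0 kcal/mol reaction energy in electronic energy between the separate, relaxed molecules of the two sides at B3LYP/def2-SVP//B3LYP-D3(BJ)/def2-SVP in the gas phase. Put against the starting level, with B3LYP-D3(BJ)/def2-SVP as the reference, B3LYP/def2-SVP//B3LYP-D3(BJ)/def2-SVP gives a barrier, counted from the separated molecules, that is 5.8 kcal/mol higher, in electronic energy in the gas phase.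

The second brings a 15.2 kcal/mol barrier in electronic energy above the separated molecules at ωB97X-D/def2-SVP//B3LYP-D3(BJ)/def2-SVP in the gas phase. Its figure for the whole step is a -91.0 kcal/mol reaction energy in electronic energy between the separate, relaxed molecules of the two sides at ωB97X-D/def2-SVP//B3LYP-D3(BJ)/def2-SVP in the gas phase. Here too we can set the two barriers side by side: with B3LYP-D3(BJ)/def2-SVP as the reference, ωB97X-D/def2-SVP//B3LYP-D3(BJ)/def2-SVP gives a barrier, counted from the separated molecules, that is 4.1 kcal/mol higher, in electronic energy in the gas phase.

The three remaining levels share a second basis set. Let us begin with an 18.4 kcal/mol barrier in electronic energy above the separated molecules at ωB97X-D/def2-TZVP//B3LYP-D3(BJ)/def2-SVP in the gas phase. The step then comes to a -84.6 kcal/mol reaction energy in electronic energy between the separate, relaxed molecules of the two sides at ωB97X-D/def2-TZVP//B3LYP-D3(BJ)/def2-SVP in the gas phase. Once more against the starting level, with B3LYP-D3(BJ)/def2-SVP as the reference, ωB97X-D/def2-TZVP//B3LYP-D3(BJ)/def2-SVP gives a barrier, counted from the separated molecules, that is 7.3 kcal/mol higher, in electronic energy in the gas phase.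

Next stands a 14.2 kcal/mol barrier in electronic energy above the separated molecules at PBE0-D3(BJ)/def2-TZVP//B3LYP-D3(BJ)/def2-SVP in the gas phase. Beside it goes a -87.8 kcal/mol reaction energy in electronic energy between the separate, relaxed molecules of the two sides at PBE0-D3(BJ)/def2-TZVP//B3LYP-D3(BJ)/def2-SVP in the gas phase. As for the shift, with B3LYP-D3(BJ)/def2-SVP as the reference, PBE0-D3(BJ)/def2-TZVP//B3LYP-D3(BJ)/def2-SVP gives a barrier, counted from the separated molecules, that is 3.1 kcal/mol higher, in electronic energy in the gas phase.

The list closes with a 15.8 kcal/mol barrier in electronic energy above the separated molecules at ωB97M-V/def2-TZVP//B3LYP-D3(BJ)/def2-SVP in the gas phase. For the whole step there is a -87.9 kcal/mol reaction energy in electronic energy between the separate, relaxed molecules of the two sides at ωB97M-V/def2-TZVP//B3LYP-D3(BJ)/def2-SVP in the gas phase. And the shift for this barrier: with B3LYP-D3(BJ)/def2-SVP as the reference, ωB97M-V/def2-TZVP//B3LYP-D3(BJ)/def2-SVP gives a barrier, counted from the separated molecules, that is 4.7 kcal/mol higher, in electronic energy in the gas phase.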